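How high is the barrier that holds the saturated ring of this urea in its starting shape? The structure is `c12nc[c:3]([N:1]3[CH2:8][CH2:7][CH2:2][CH2:5][CH2:6]3)[n:4]1ccc(-c1cc(ccc1F)NC(N1CCCC1)=O)n2`. The moving part is the saturated ring C6-C5-C2-C7-C8-N1, which is joined through N1 to C3 of the fused aromatic core. C3 is bonded to the bridgehead N4, and the fluorinated benzene ring and its urea lie on the far side of that core, outside the moving part. What happens here is a piperidine ring moving out of its chair. C3 on N1 is equatorial in the starting chair. The two minima are a chair and a twist-boat. The source of the coordinates and energies is a neural network potential named OrbMol v2.

The forecaster started from a plain cyclohexane-like path, in which the ring left its chair over a half-chair-like crest with several torsions eclipsed at once and then relaxed into a flexible twist-boat that kept some eclipsing and cross-ring crowding. It reasoned that N1, carrying no hydrogen and free to flatten, trimmed the torsional cost a little. It judged that the lone pair on N1 was shared partly with the electron-rich ring at C3, while N4 and the peri ring hydrogen beyond it pushed the saturated ring out of the aromatic plane, leaving N1 moderately pyramidal. The chair therefore seemed comfortable to the forecaster, though C6 and C8 brushed the aromatic edge. In the twist-boat, it supposed, N1 could flatten and the aromatic core could rotate a little, relieving that contact and regaining some overlap. It therefore placed both the crest and the end point a little below their all-carbon values. The distant fluoroaryl urea looked like a spectator to it, and with no polar group on the ring to offer new internal attraction, it kept the end point clearly uphill.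

The measure is gas-phase electronic energy, from the starting form. The ring crosses a barrier of 10.9 kcal/mol. The barrier comes from a single initial conformer. Counted from the start, the final form is 5.8 kcal/mol higher. The twist-boat sits behind a return barrier of 5.1 kcal/mol. The angle sum at N1 is about 340° in the chair, 335° at the saddle and about 340° in the twist-boat. The departure from flat about C3-N1 measures about 20° at the saddle point. The potential imitates ωB97M-V with def2-TZVPD. On the barrier the forecaster said 9.8 kcal/mol, which is 1.1 kcal/mol too low. The guess for the end minus the start, 5.0 kcal/mol, turned out 0.8 kcal/mol too low. Other ways out of this chair, and the other chair, were not computed.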